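`C[C:2]#[N+:7][CH2-:4].C[C:1]#[C:8]Br`

I start with the bonds. C2-C1 forms. C4-C8 forms. Those are the two new bonds, and I read them straight off `C[C:2]#[N+:7][CH2-:4].C[C:1]#[C:8]Br>>C[C:2]1=[N:7][CH2:4][C:8](Br)=[C:1]1C`.

Who brings what? `C[C:2]#[N+:7][CH2-:4]` brings C2, N7 and C4 in a row. C4 is the methylene end with the formal negative charge, N7 carries the formal positive charge, and C2 bears a methyl group. `C[C:1]#[C:8]Br` brings C1 and C8. C1 bears a methyl group, C8 bears the bromine.

Now I join them. C2 goes to the methyl-bearing alkyne carbon, C4 to the bromine-bearing one. C2, N7, C4, C8 and C1 are then linked in a loop, so a ring closes. The product `C[C:2]1=[N:7][CH2:4][C:8](Br)=[C:1]1C` is a five-membered ring as drawn. C1-C8 drops to a double bond, and so does C2-N7. The formal charges are gone in the product.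

That is the step. The saddle point and the minima on both sides were optimised at B3LYP-D3(BJ)/def2-SVP in the gas phase. Every other level is a single point on those geometries.

What is open? How high is the barrier? And how much does that number depend on the level named beside it? I need a convention before any energy: what follows is electronic energy at B3LYP-D3(BJ)/def2-SVP in the gas phase wherever nothing else is named, with each barrier counted from the separated molecules.

I take the shifts before the barriers. I begin with the level that shares basis set and functional name with the geometry's own: in electronic energy in the gas phase, the change from B3LYP-D3(BJ)/def2-SVP to B3LYP/def2-SVP//B3LYP-D3(BJ)/def2-SVP raises the barrier, counted from the separated molecules, by 6.2 kcal/mol.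

Next level in my order. Here, in electronic energy in the gas phase, the change from B3LYP-D3(BJ)/def2-SVP to PBE0-D3(BJ)/def2-TZVP//B3LYP-D3(BJ)/def2-SVP moves the barrier, counted from the separated molecules, by 0.5 kcal/mol, which counts as about the same.

Then the last functional name, with its two basis sets in turn. For the one, in electronic energy in the gas phase, the change from B3LYP-D3(BJ)/def2-SVP to ωB97X-D/def2-SVP//B3LYP-D3(BJ)/def2-SVP raises the barrier, counted from the separated molecules, by 2.4 kcal/mol. For the other, in electronic energy in the gas phase, the change from B3LYP-D3(BJ)/def2-SVP to ωB97X-D/def2-TZVP//B3LYP-D3(BJ)/def2-SVP raises the barrier, counted from the separated molecules, by 3.9 kcal/mol.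

Four shifts noted. Now the barriers themselves, in the same order. At the geometry's own level the calculation gives a 6.5 kcal/mol barrier in electronic energy above the separated molecules at B3LYP-D3(BJ)/def2-SVP in the gas phase. The first single point yields a 12.7 kcal/mol barrier in electronic energy above the separated molecules at B3LYP/def2-SVP//B3LYP-D3(BJ)/def2-SVP in the gas phase. After it I write down a 6.9 kcal/mol barrier in electronic energy above the separated molecules at PBE0-D3(BJ)/def2-TZVP//B3LYP-D3(BJ)/def2-SVP in the gas phase. Then comes an 8.8 kcal/mol barrier in electronic energy above the separated molecules at ωB97X-D/def2-SVP//B3LYP-D3(BJ)/def2-SVP in the gas phase. The list closes with a 10.4 kcal/mol barrier in electronic energy above the separated molecules at ωB97X-D/def2-TZVP//B3LYP-D3(BJ)/def2-SVP in the gas phase.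

The other open number is the reaction energy, and I keep it apart. What separates the two sides at each level? At the geometry's own level I find a reaction energy of -98.9 kcal/mol in electronic energy between the separate, relaxed molecules of the two sides at B3LYP-D3(BJ)/def2-SVP in the gas phase. The next entry is a reaction energy of -91.3 kcal/mol in electronic energy between the separate, relaxed molecules of the two sides at B3LYP/def2-SVP//B3LYP-D3(BJ)/def2-SVP in the gas phase. Third stands a reaction energy of -105.7 kcal/mol in electronic energy between the separate, relaxed molecules of the two sides at PBE0-D3(BJ)/def2-TZVP//B3LYP-D3(BJ)/def2-SVP in the gas phase. Fourth is a reaction energy of -106.1 kcal/mol in electronic energy between the separate, relaxed molecules of the two sides at ωB97X-D/def2-SVP//B3LYP-D3(BJ)/def2-SVP in the gas phase. The remaining single point has a reaction energy of -101.5 kcal/mol in electronic energy between the separate, relaxed molecules of the two sides at ωB97X-D/def2-TZVP//B3LYP-D3(BJ)/def2-SVP in the gas phase.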